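`O=C[C:9]#[N+:4][S-:3].CC[C:6](C=O)=[CH2:1]`

The bonds to be made are C9-C1 and S3-C6, and the bonds that lose order are C9-N4 and C1-C6, in the reaction `O=C[C:9]#[N+:4][S-:3].CC[C:6](C=O)=[CH2:1]>>CC[C@:6]1(C=O)[S:3][N:4]=[C:9](C=O)[CH2:1]1`. The step drawn here, read from left to right, is a 1,3-dipolar cycloaddition of a nitrile sulfide to an alkene. One partner, `O=C[C:9]#[N+:4][S-:3]`, contains a chain of three atoms, C9, N4 and S3, with a triple bond between C9 and N4 and a single bond between N4 and S3. The drawing places a formal positive charge on N4 and a formal negative charge on S3. C9, the carbon end of this chain, bears a formyl group, while S3, the sulfur end, is a terminal atom. The other partner, `CC[C:6](C=O)=[CH2:1]`, contains one carbon-carbon double bond, C1-C6. C1 is a methylene end with two hydrogens. C6 is the substituted end: it bears a formyl group and an ethyl group and carries no hydrogen. The pairing in the drawn reaction joins the carbon end C9 to the methylene end C1 and the sulfur end S3 to the substituted carbon C6. C9-N4 drops to a double bond, and C1-C6 drops to a single bond. The sulfur-nitrogen bond remains single as drawn, and both formal charges are gone. The product, `CC[C@@:6]1(C=O)[CH2:1][C:9](C=O)=[N:4][S:3]1`, has a new five-membered ring made up of S3, N4, C9, C1 and C6. In it, C6 bears sulfur, C1, the formyl group and the ethyl group, and is drawn as a stereocentre of one configuration, while C9 bears its formyl group beside the ring methylene C1.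
On geometries from B3LYP-D3(BJ)/def2-SVP throughout: electronic energies in the gas phase, with barriers from the complex of the two partners. The barriers here count from the complex to which the two molecules first bind: at B3LYP-D3(BJ)/def2-SVP it lies 6.4 kcal/mol below them, and from them the barrier would read -0.9 kcal/mol, a negative number. The depth of the complex is no sharp number here: in a double-zeta basis close partners borrow each other's basis functions, and that lowers both the complex and the transition state by a few kcal/mol against the separated molecules. +0.6 kcal/mol: by so much this step's barrier moves from B3LYP-D3(BJ)/def2-SVP, 5.5 kcal/mol, to B3LYP-D3(BJ)/def2-TZVP, 6.1 kcal/mol. That move has a median of +0.7 kcal/mol in its class (667 steps computed alike) and runs from +0.1 kcal/mol to +1.1 kcal/mol in eight of ten: this step lies inside that span. The barrier at B3LYP-D3(BJ)/def2-SVP with the class's median added came within 0.6 kcal/mol of the barrier at B3LYP-D3(BJ)/def2-TZVP in eight of ten or more of these steps: allow for as much on a next step of the class. On this step itself 5.5 kcal/mol with the median added gives 6.2 kcal/mol, 0.1 kcal/mol from the 6.1 kcal/mol at B3LYP-D3(BJ)/def2-TZVP: within that allowance; taken as it is, the barrier at B3LYP-D3(BJ)/def2-SVP misses that at B3LYP-D3(BJ)/def2-TZVP by 0.6 kcal/mol; this step is itself among the 667 steps counted.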